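`CCC(=O)[C@H:3]1[CH2:5][C:4](C(F)(F)F)=[N:1]1>>CCC(=O)/[CH:3]=[N:1]/[C:4](C(F)(F)F)=[CH2:5]`

`O=[N+]([O-])c1ccc([C@@H:3]2[CH2:5][C:4](C(F)(F)F)=[N:1]2)cc1>>O=[N+]([O-])c1ccc(/[CH:3]=[N:1]/[C:4](C(F)(F)F)=[CH2:5])cc1`

The two reactions drawn here belong to one class: read from left to right, each is a four-electron ring opening of a 1-azetine.

One thing changes between the two structures: the group on C3. The propanoyl member carries a propanoyl group there, a ketone carbonyl joined directly to C3 with an ethyl group on its carbon. The 4-nitrophenyl member carries a benzene ring joined directly to C3, with a nitro group at the para position of that ring. The rest is drawn alike in the two reactants.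

Each reactant is a four-membered ring of three carbons and one nitrogen, with one double bond inside the ring. Going round it, N1 is joined to C3, C3 to the methylene carbon C5, C5 to C4, and C4 to N1 by the double bond. C4 bears a trifluoromethyl group, and C3 bears one hydrogen beside the varied group.

In both reactions C5-C3 breaks and no new bond forms between separate atoms. In the same step, C5-C4 rises to a double bond, N1-C3 rises to a double bond, and C4-N1 drops to a single bond. The varied group sits directly on C3, one end of the bond that breaks.

Each product is an open chain. C3 keeps its varied group and is now an imine carbon, double-bonded to N1. N1 is singly bonded to C4, which carries the trifluoromethyl group and ends in the methylene carbon C5.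

Electronic energy and the gas phase apply to every barrier here; both members' barriers are counted from the reactant at its lowest located minimum; no structure is optimised anew for either level: the geometries are those of B3LYP-D3(BJ)/def2-SVP; two barriers that lie 1.0 kcal/mol or less apart count as too close to call.

At B3LYP/def2-SVP the barrier is 31.8 kcal/mol for the propanoyl member and 26.7 kcal/mol for the 4-nitrophenyl member: the 4-nitrophenyl member has the lower barrier, by 5.1 kcal/mol.

The barriers at B3LYP-D3(BJ)/def2-SVP are 31.7 kcal/mol for the propanoyl member and 26.8 kcal/mol for the 4-nitrophenyl member: the two lie 4.9 kcal/mol apart, and the 4-nitrophenyl member has the lower barrier.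

Going from B3LYP/def2-SVP to B3LYP-D3(BJ)/def2-SVP, the barrier of the propanoyl member moves by -0.1 kcal/mol, that of the 4-nitrophenyl member by +0.1 kcal/mol; the 4-nitrophenyl member's barrier less the propanoyl member's makes a gap of -5.1 kcal/mol before the change and of -4.9 kcal/mol after, a move of 0.2 kcal/mol.

Across 399 counted pairs of 336 reactions in this class, the median size of a barrier's move is 0.3 kcal/mol, that of a gap's move 0.2 kcal/mol; 0.8 kcal/mol or less is the move of eight gaps in ten; where the gap is called at B3LYP/def2-SVP, in 266 pairs, the order holds at B3LYP-D3(BJ)/def2-SVP in 254, turns in none and is too close to call in 12; this pair is among those counted.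

Should a further pair of this class come up, the gap at B3LYP/def2-SVP carries over to B3LYP-D3(BJ)/def2-SVP as it is, within 0.8 kcal/mol in eight cases of ten; the barriers themselves move somewhat further: 0.3 kcal/mol in the median against 0.2 kcal/mol, less than twice as far; these numbers are on the change of level alone, not on how true either level is.

For this pair the gap's move is 0.2 kcal/mol: within the 0.8 kcal/mol that covers eight cases of ten; the pair's order holds: the 4-nitrophenyl member has the lower barrier at B3LYP/def2-SVP and at B3LYP-D3(BJ)/def2-SVP.

How often such an estimate holds was counted on some computed cases of the class; for further cases it may hold less often.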